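Question: for the step `C=[CH:1]/[C:3](N)=[CH:7]\O>>C=[C:1]1[CH:7](O)[CH:3]1N`, how high is the barrier, how long are the changing bonds at the saddle point, and where along the path does the transition state lie?

On seeing the structures, the forecaster thought of a hydrogen shift between neighbouring carbons fused with a ring closure. The drawn structures say what has to happen. In the reactant `C=[CH:1]/[C:3](N)=[CH:7]\O`, H1 sits on C1, and C1 is joined to C3, which bears the amino group. C3 is doubly bonded to C7, which bears the hydroxyl group. In the product `C=[C:1]1[CH:3](N)[CH:7]1O`, the former H1 sits on C3, and C7 is joined to C1, so C1, C3 and C7 make up a three-membered ring. C1 keeps its double bond to the terminal methylene carbon, which now stands outside that ring. In terms of bonds, C1-H1 breaks, C3-H1 forms, C7-C1 forms, and C3-C7 drops to a single bond.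

The forecaster reasoned that such a rearrangement would force a carbon through a carbene-like state while the small ring is being built. It thought the amino and hydroxyl groups could help somewhat, but that neither would open an easy route. It argued that the motion would work against the geometry of the diene and would interrupt its conjugation. The barrier was therefore expected to lie above what pericyclic reactions usually ask for. The forecaster judged the product to be less conjugated and less stable than the reactant, so that the transition state should look like the product. The hydrogen transfer was expected to have gone a long way, with C1-H1 stretched past a normal bond length. The ring closure was expected to trail the hydrogen motion, yet the forecaster thought C7-C1 would already be engaged in order to support the electron-poor carbon.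

Now the calculation, beginning with geometry. At the saddle point the reacting atoms C1, H1, C3 and C7 form a ring of four atoms, and the optimised structure has a single imaginary frequency of 693i cm-1. The hydrogen starts from a C1-H1 distance of 1.10 Å at the reactant end of the path. On its way across, the saddle point shows a C1-H1 distance of 1.33 Å at the transition state. The forecast of 1.40 Å for C1-H1 came out 0.07 Å too long, which counts as a hit. On the receiving side the structure has a C3-H1 distance of 1.26 Å, to be set beside a C3-H1 distance of 1.10 Å at the product end of the path. The ring-closing contact comes next: the saddle point has a C7-C1 distance of 2.51 Å at the transition state, and the finished ring has a C7-C1 distance of 1.48 Å at the product end of the path. For this contact, the blind forecast of 1.92 Å for C7-C1 at the transition state came out 0.59 Å too short.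

The motion along the imaginary mode can be divided among the three bonds. Of the stretching of the three forming and breaking bonds in the imaginary mode, C1-H1 makes up 61%. Of the stretching of the three forming and breaking bonds in the imaginary mode, C3-H1 makes up 37%, and of the stretching of the three forming and breaking bonds in the imaginary mode, C7-C1 makes up 2%.

How far has each bond come? One convention is needed here: charges are IAO charges and bond orders are Wiberg bond orders in the IAO basis, at B3LYP-D3(BJ)/def2-SVP. The hydrogen is shared between its two carbons, with C1-H1 with a bond order of 0.41 at the transition state and C3-H1 with a bond order of 0.43. As for the closing bond, the bond order of C7-C1 at the transition state, 0.25, is smaller than that of C3-H1, 0.43. The former double bond appears as C3-C7 with a bond order of 1.41 at the transition state. In terms of progress, C1-H1 has covered 56% of the way to its product bond order, and C3-H1 has covered 47% of the way to its product bond order. For the ring closure, C7-C1 has covered 25% of the way to its product bond order. In sequence, at the transition state, C1-H1 is further along than C7-C1, and at the transition state, C3-H1 is further along than C7-C1. The step has a synchronicity of 0.80 at the transition state. The charges on the migrating hydrogen are 0.14 e on H1 at the reactant end of the path and 0.30 e on H1 at the transition state; the carbon it leaves carries -0.13 e on C1 at the reactant end of the path and -0.26 e on C1 at the transition state. Over the whole set, the three forming and breaking bonds have made 43% of their change in bond order on average. On the position along the path, the blind forecast that the transition state would be late does not hold: this is a central transition state.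

What remains is the energy, and its convention comes before any value: barriers are counted from the minimum at the reactant end of the path; unless something else is named they are given in electronic energy, in the gas phase, at ωB97M-V/def2-TZVP//B3LYP-D3(BJ)/def2-SVP. Between the two ends the computed path has a 23.8 kcal/mol reaction energy in electronic energy between the minima at the two ends of the path at ωB97M-V/def2-TZVP//B3LYP-D3(BJ)/def2-SVP in the gas phase. The geometry level itself gives a 92.9 kcal/mol barrier in electronic energy above the minimum at the reactant end of the path at B3LYP-D3(BJ)/def2-SVP in the gas phase. A second functional on the same geometries yields a 93.0 kcal/mol barrier in electronic energy above the minimum at the reactant end of the path at M06-2X/def2-TZVP//B3LYP-D3(BJ)/def2-SVP in the gas phase. The reference value of this answer is a 93.8 kcal/mol barrier in electronic energy above the minimum at the reactant end of the path at ωB97M-V/def2-TZVP//B3LYP-D3(BJ)/def2-SVP in the gas phase. The blind forecast of 62.0 kcal/mol for the barrier in electronic energy above the minimum at the reactant end of the path at ωB97M-V/def2-TZVP//B3LYP-D3(BJ)/def2-SVP in the gas phase came out 31.8 kcal/mol too low.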